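What is drawn, before anything is inferred? The drawing is `CC(C)(C)O[C:6]1=[CH:5][CH2:9][S:2][CH:8]=[CH:3]1>>CC(C)(C)O/[C:6]([CH:5]=[CH2:9])=[CH:3]/[CH:8]=[S:2]`. The ring holds six atoms: S2, C8, C3, C6, C5 and C9. A tert-butoxy group sits on C6, whose ring neighbours are C5 and C3. Sulfur carries no substituent, and C9, the saturated ring carbon, carries two hydrogens. C5, the neighbour of C9, carries one hydrogen, and it also links C9 to the carbon that bears the ether oxygen. The oxygen therefore stands on neither end of the bond that has to break.

The step drawn here, read from left to right, is a six-electron ring opening of a 2H-thiopyran, in which the bond from sulfur to the saturated ring carbon breaks, to an open-chain thiocarbonyl compound with a cis middle double bond.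

What must change, judging by the two drawings? S2-C9 breaks. C9-C5 rises to a double bond, and C5-C6 drops to a single bond. C6-C3 rises to a double bond, C3-C8 drops to a single bond, and S2-C8 rises to a double bond.

What should all this cost? The forecaster reasoned that the opening would trade a sigma bond for a weak carbon-sulfur pi bond. It expected the new vinyl group to recover some conjugation. It concluded that the open form should still lie clearly above the ring. It reasoned that this imbalance would push the barrier a little higher. The forecaster expected the tert-butoxy group on C6 to lower the barrier somewhat as a pi donor.

Any number needs its terms stated, so what are they here? Energies are given in electronic energy at ωB97M-V/def2-TZVP//B3LYP-D3(BJ)/def2-SVP in the gas phase and a barrier is counted from the reactant at its lowest located minimum, unless something else is named.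

How high is the saddle point, then? The calculation finds a barrier that comes to 27.9 kcal/mol in electronic energy above the reactant at its lowest located minimum at ωB97M-V/def2-TZVP//B3LYP-D3(BJ)/def2-SVP in the gas phase. Concerning the climb, the blind forecast of 30.0 kcal/mol for the barrier in electronic energy above the reactant at its lowest located minimum at ωB97M-V/def2-TZVP//B3LYP-D3(BJ)/def2-SVP in the gas phase turned out 2.1 kcal/mol too high.

Does that height depend on where the count starts? The minimum at the reactant end of the path is a starting point of its own, and counting from there yields a barrier that comes to 27.3 kcal/mol in electronic energy above the minimum at the reactant end of the path at ωB97M-V/def2-TZVP//B3LYP-D3(BJ)/def2-SVP in the gas phase.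

Does the number stay put when the method changes and the structures do not? Keeping the structures of the saddle point and of the minima on both sides as B3LYP-D3(BJ)/def2-SVP gave them, the barrier in electronic energy above the reactant at its lowest located minimum in the gas phase is 19.4 kcal/mol at B3LYP-D3(BJ)/def2-SVP, 25.3 kcal/mol at ωB97X-D/6-311+G(d,p), 26.7 kcal/mol at ωB97X-D/def2-TZVP and 27.9 kcal/mol at ωB97M-V/def2-TZVP.

What does leaving the geometry's own level amount to, stated as a shift? From B3LYP-D3(BJ)/def2-SVP to ωB97X-D/6-311+G(d,p)//B3LYP-D3(BJ)/def2-SVP the barrier, counted from the reactant at its lowest located minimum, rises by 5.9 kcal/mol; both barriers are in electronic energy in the gas phase. Likewise, from B3LYP-D3(BJ)/def2-SVP to ωB97X-D/def2-TZVP//B3LYP-D3(BJ)/def2-SVP the barrier, counted from the reactant at its lowest located minimum, rises by 7.3 kcal/mol; both barriers are in electronic energy in the gas phase.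

One question about the surroundings remains: what happens to the barrier once a continuum replaces empty space? At B3LYP-D3(BJ)/def2-SVP, in electronic energy, a conductor-like polarizable continuum model of acetonitrile in place of the gas phase moves the barrier, counted from the reactant at its lowest located minimum, by 1.0 kcal/mol: the two values count as about the same. Next, at B3LYP-D3(BJ)/def2-SVP, in electronic energy, a conductor-like polarizable continuum model of toluene in place of the gas phase moves the barrier, counted from the reactant at its lowest located minimum, by 0.4 kcal/mol: the two values count as about the same. And at B3LYP-D3(BJ)/def2-SVP, in electronic energy, the SMD (solvation model based on density) continuum model of toluene in place of the gas phase moves the barrier, counted from the reactant at its lowest located minimum, by 0.5 kcal/mol: the two values count as about the same.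

Where, finally, does the step lead?

The step has a 15.0 kcal/mol reaction energy in electronic energy between the reactant and the product, each at its lowest located minimum at ωB97M-V/def2-TZVP//B3LYP-D3(BJ)/def2-SVP in the gas phase. The blind forecast of 11.0 kcal/mol for the reaction energy in electronic energy between the reactant and the product, each at its lowest located minimum at ωB97M-V/def2-TZVP//B3LYP-D3(BJ)/def2-SVP in the gas phase turned out 4.0 kcal/mol too low. The path has a 23.0 kcal/mol reaction energy in electronic energy between the minima at the two ends of the path at ωB97M-V/def2-TZVP//B3LYP-D3(BJ)/def2-SVP in the gas phase. The path also shows a 17.3 kcal/mol reaction energy in electronic energy between the minima at the two ends of the path at B3LYP-D3(BJ)/def2-SVP in the gas phase.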